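`C[c:4]1[n:10][n:11][cH:5][n:1][n:9]1.N#CC[CH:2]=[CH2:6]`

Two bonds have to be made, C4-C6 and C5-C2, and the step as drawn is `C[c:4]1[n:10][n:11][cH:5][n:1][n:9]1.N#CC[CH:2]=[CH2:6]>>C[C@@:4]12[N:10]=[N:11][C@@H:5]([N:1]=[N:9]1)[C@H:2](CC#N)[CH2:6]2`. The six-membered ring of `C[c:4]1[n:10][n:11][cH:5][n:1][n:9]1` carries a methyl group on C4 and a hydrogen on C5, and the cyanomethyl group of `[CH2:6]=[CH:2]CC#N` stands on C2. No bond has to break outright, but seven others change their order. C6-C2 drops to a single bond, and so do C4-N9, N1-C5, C4-N10 and N11-C5. N9-N1 and N10-N11 each rise to a double bond. C4 and C5 therefore end as the two bridgeheads of a bicycle, linked through N10-N11, through N9-N1 and through C6-C2. As drawn, from left to right, this step is a Diels-Alder reaction of an azine with an alkene.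

What has to be known now? How high is the barrier for this change, what is the reaction energy, and how far do both numbers depend on the level of theory? The saddle point and the minima on both sides were optimised at B3LYP-D3(BJ)/def2-SVP, and every other level here is a single point on those geometries. Barriers are counted from the separated molecules; unless something else is named they are given in electronic energy, in the gas phase, at B3LYP-D3(BJ)/def2-SVP. The calculation finds a barrier in electronic energy above the separated molecules at B3LYP-D3(BJ)/def2-SVP in the gas phase that comes to 11.0 kcal/mol. Next to that barrier stands a reaction energy of -22.6 kcal/mol in electronic energy between the separate, relaxed molecules of the two sides at B3LYP-D3(BJ)/def2-SVP in the gas phase.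

Is that barrier a property of this level alone? What of B3LYP/6-31G(d)? On the same geometries the calculation yields a barrier in electronic energy above the separated molecules at B3LYP/6-31G(d)//B3LYP-D3(BJ)/def2-SVP in the gas phase that comes to 19.1 kcal/mol. Alongside it comes a reaction energy of -15.7 kcal/mol in electronic energy between the separate, relaxed molecules of the two sides at B3LYP/6-31G(d)//B3LYP-D3(BJ)/def2-SVP in the gas phase. Going from B3LYP-D3(BJ)/def2-SVP to B3LYP/6-31G(d)//B3LYP-D3(BJ)/def2-SVP, in electronic energy in the gas phase, raises the barrier, counted from the separated molecules, by 8.1 kcal/mol.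

What of M06-2X/6-31G(d), which shares that basis set? On those geometries the answer is a barrier in electronic energy above the separated molecules at M06-2X/6-31G(d)//B3LYP-D3(BJ)/def2-SVP in the gas phase that comes to 10.7 kcal/mol. With it goes a reaction energy of -28.8 kcal/mol in electronic energy between the separate, relaxed molecules of the two sides at M06-2X/6-31G(d)//B3LYP-D3(BJ)/def2-SVP in the gas phase. Going from B3LYP-D3(BJ)/def2-SVP to M06-2X/6-31G(d)//B3LYP-D3(BJ)/def2-SVP, in electronic energy in the gas phase, moves the barrier, counted from the separated molecules, by 0.3 kcal/mol, which counts as about the same.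

What of ωB97X-D/def2-SVP and ωB97X-D/def2-TZVP, which differ in their basis sets? The first of them brings a barrier in electronic energy above the separated molecules at ωB97X-D/def2-SVP//B3LYP-D3(BJ)/def2-SVP in the gas phase that comes to 14.0 kcal/mol. Beside it stands a reaction energy of -27.4 kcal/mol in electronic energy between the separate, relaxed molecules of the two sides at ωB97X-D/def2-SVP//B3LYP-D3(BJ)/def2-SVP in the gas phase. Going from B3LYP-D3(BJ)/def2-SVP to ωB97X-D/def2-SVP//B3LYP-D3(BJ)/def2-SVP, in electronic energy in the gas phase, raises the barrier, counted from the separated molecules, by 3.1 kcal/mol. The second answers with a barrier in electronic energy above the separated molecules at ωB97X-D/def2-TZVP//B3LYP-D3(BJ)/def2-SVP in the gas phase that comes to 17.1 kcal/mol. With it goes a reaction energy of -23.3 kcal/mol in electronic energy between the separate, relaxed molecules of the two sides at ωB97X-D/def2-TZVP//B3LYP-D3(BJ)/def2-SVP in the gas phase. Going from B3LYP-D3(BJ)/def2-SVP to ωB97X-D/def2-TZVP//B3LYP-D3(BJ)/def2-SVP, in electronic energy in the gas phase, raises the barrier, counted from the separated molecules, by 6.1 kcal/mol.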